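Which atoms of this alkyne and this sulfenic acid end up bonded to each other?

Start from the drawing, `CC(C)(c1ncco1)[C:7]#[CH:2].C[S:6][OH:3]>>CC(C)(c1ncco1)[C:7](=[CH2:2])[S@:6](C)=[O:3]`, and from what sits at the reacting atoms. At one end of the alkyne, C2 carries one hydrogen. At the other end, C7 carries a carbon that bears two methyl groups and a five-membered ring with one nitrogen and one oxygen, attached through the ring carbon between those two atoms. In the acid, S6 bears a methyl group and O3, and O3 bears H3. As drawn, from left to right, this step is a syn addition of a sulfenic acid to an alkyne over five centres, giving the vinyl sulfoxide.

On the product side, the two molecules of the left side are one molecule. C7-S6 is a new bond, joining the sulfur to the alkyne carbon that carries the ring-bearing carbon. C2-H3 is the other new bond: H3 passes from O3 to C2, and O3-H3 is lost. C2-C7, drawn triple in the alkyne, is drawn double in the vinyl sulfoxide, and C2 is a methylene end with two hydrogens. O3 carries no hydrogen on this side and is bonded to S6 alone, by a sulfur-oxygen bond drawn double where the acid has it drawn single. S6 carries the methyl group, O3 and C7, and is drawn with a defined configuration.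

Reaction energies are differences between the separate, relaxed molecules of the two sides; the two levels differ in how the energy is computed, not in the structures: the geometries are those of B3LYP-D3(BJ)/def2-SVP; the energies are electronic, in the gas phase. From B3LYP/def2-SVP to B3LYP-D3(BJ)/def2-SVP this step's reaction energy goes from -17.9 kcal/mol to -28.2 kcal/mol: a shift of -10.3 kcal/mol. Within the class, over 289 counted steps, the same change of level shifts the reaction energy by -7.2 kcal/mol in the median, by -9.7 kcal/mol to -5.6 kcal/mol in eight of ten; this step, one of those counted, lies under that span. As to a further step of the class, take 7.2 kcal/mol off the value at B3LYP/def2-SVP, and the result estimates that step's reaction energy at B3LYP-D3(BJ)/def2-SVP, usually to within 2.5 kcal/mol (how far that span reaches from its median); such a margin covers the move from one level to the other and says nothing of the error left at the second. Applied to this step, the rule turns -17.9 kcal/mol into -25.1 kcal/mol (less 7.2 kcal/mol), where B3LYP-D3(BJ)/def2-SVP gives -28.2 kcal/mol, 3.1 kcal/mol away, outside the margin.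

How often such an estimate holds was counted on some computed cases of the class; for further cases it may hold less often.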